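What happens to the atoms in this step, and how high is its barrier?

Let us take the groups at the reacting atoms from the structures themselves, and here they are as drawn: `Cl[C:7]1=[CH:3][CH:1]=[CH:11][CH2:6][CH2:5]1.N#C/[CH:4]=[CH:13]/C#N>>Cl[c:7]1[cH:3][cH:1][cH:11][cH:6][cH:5]1.N#C[CH2:4][CH2:13]C#N`. As drawn, from left to right, this step is a transfer of two hydrogens from a dihydroarene to an alkene, drawn as one step.

The molecule on the left is a ring of six carbons. Chlorine sits on C7, and C7 is doubly bonded to C3. The other double bond of the ring joins C1 and C11, and the single bond C3-C1 links the two double bonds. The remaining ring atoms, C5 and C6, are bonded to each other, and each is a methylene carbon with two hydrogens and no other group. C5 stands next to the chlorine-bearing C7, and C6 stands next to C11. The hydrogens that react are H5 on C5 and H6 on C6.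

The partner is an alkene with a double bond C4-C13. Each of these two carbons carries one cyano group and one hydrogen, and the cyano groups are trans across the bond as drawn.

Two bonds break, H6-C6 and C5-H5, and two form, H6-C4 and H5-C13. H6 thus passes from C6 to C4, and H5 passes from C5 to C13. C4-C13 drops to a single bond. In the ring, C6-C5, C6-C11, C5-C7 and C3-C1, all drawn single, gain double-bond character, while C7-C3 and C1-C11, drawn double, become bonds of the new benzene ring, which keeps its chlorine on C7. The other product is a saturated chain in which C4 and C13 each bear two hydrogens and a cyano group.

On geometries from B3LYP-D3(BJ)/def2-SVP throughout: electronic energies in the gas phase, with barriers from the separated molecules. This step's barrier reads 29.4 kcal/mol at M06-2X/def2-TZVP and 30.6 kcal/mol at ωB97M-V/def2-TZVP, a move by +1.2 kcal/mol. Among the 32 steps of its class computed alike the median move is +1.3 kcal/mol; between +0.9 kcal/mol and +1.7 kcal/mol lie eight of ten: this step lies inside that span. Add the class's median to a barrier at M06-2X/def2-TZVP: in eight of ten or more of these steps the sum lay within 0.4 kcal/mol of the barrier at ωB97M-V/def2-TZVP; on a next step of the class allow for as much. For this step the sum is 30.7 kcal/mol and the barrier at ωB97M-V/def2-TZVP 30.6 kcal/mol: 0.1 kcal/mol apart, within the allowance; with nothing added the two barriers lie 1.2 kcal/mol apart; this step is one of the 32 steps counted.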